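The question: how does the step `CC[C:4]1=[C:5](Cl)[C@@H:7]2CC[C@H:6]1[C:3]2=[O:8]>>CC[C:4]1=[CH:6]CC[CH:7]=[C:5]1Cl.[C-:3]#[O+:8]` run along its path, from the ketone on the left to the two molecules on the right?

Start at the reactant end, with the structure as drawn. The carbon skeleton is a six-membered ring with a one-carbon bridge across it, and that bridge is a carbonyl group. Within the ring, C4 and C5 are joined by a double bond; C4 carries an ethyl group and C5 a chlorine atom. Two methylene groups link C6 and C7 on the other side of the ring. C3, the carbonyl carbon, is bonded to C6, to C7 and to O8, and it has no other neighbours. C6 and C7 are the two bridgehead atoms, each bearing one hydrogen.

As drawn, from left to right, this step is a cheletropic loss of carbon monoxide from a cyclic ketone to a diene.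

On the right of the arrow stand the diene `CCC1=CCCC=C1Cl` and carbon monoxide `[C-]#[O+]`. The six-membered ring is still there in the diene, with the ethyl group and the chlorine atom on neighbouring ring carbons, and the bridge is gone. The two double bonds of the ring now lie side by side.

Comparing the two sides gives the list of changes. Two bonds break and none forms: C7-C3 breaks, and C6-C3 breaks. Both of these bonds end at C3, which leaves with O8 as one unit. C7-C5 rises to a double bond; C4-C6 rises to a double bond; C5-C4 drops to a single bond. C3-O8 rises to a triple bond.

The drawing leaves three things open. Where on the path does the transition state lie? How high is it? And do C7-C3 and C6-C3 change together, or one after the other?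

What follows is electronic energy at B3LYP-D3(BJ)/def2-SVP in the gas phase wherever nothing else is named, with each barrier counted from the minimum at the reactant end of the path. Bond orders are Wiberg bond orders in the IAO basis.

The place to look is the bridge, at the two bonds that hold C3 to the ring: at 2% of the stretch of the path in which the bonds change the electronic energy at B3LYP-D3(BJ)/def2-SVP in the gas phase is 9.8 kcal/mol above the minimum at the reactant end of the path, with C7-C3 at 1.62 Å (bond order 0.85), C6-C3 at 1.63 Å (0.86).

Next comes the top of the climb. The transition state lies at 48% of the stretch of the path in which the bonds change. Judged by how far the bond changes have come, the transition state is central. The calculation finds a barrier in electronic energy above the minimum at the reactant end of the path at B3LYP-D3(BJ)/def2-SVP in the gas phase that comes to 35.0 kcal/mol. Beside it stands a barrier in electronic energy above the minimum at the reactant end of the path at ωB97M-V/def2-TZVP//B3LYP-D3(BJ)/def2-SVP in the gas phase that comes to 38.6 kcal/mol.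

That leaves the question of sequence. Along the path C6-C3 and C7-C3 change together. C7-C3 reaches half of its change at 45% of the stretch of the path in which the bonds change, and C6-C3 reaches half of its change at 44% of that stretch. At the transition state, C6-C3 and C7-C3 are about equally far along. The path has a single stage.

The other flank of the barrier comes next, with the same two bonds to C3 in view: at 97% of the stretch of the path in which the bonds change the electronic energy at B3LYP-D3(BJ)/def2-SVP in the gas phase is 19.6 kcal/mol above the minimum at the reactant end of the path, with C7-C3 at 2.63 Å (bond order 0.06), C6-C3 at 2.63 Å (0.05). At 97% of that stretch the path is not yet at its end: the energy there lies 11.3 kcal/mol above the minimum at the product end of the path. The step has a reaction energy of 8.3 kcal/mol in electronic energy between the minima at the two ends of the path at B3LYP-D3(BJ)/def2-SVP in the gas phase.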